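A: In `COC(=O)O[C:4]1=[CH:1][C@@:7](C)([C:5](=O)OC)[CH:2]=[CH:3]1>>COC(=O)O[C:4]1=[CH:3][C@H:2]([C:5](=O)OC)[C:7](C)=[CH:1]1`, C5-C7 breaks and C5-C2 forms. That arrow is the shift to the remote carbon.

B: What does C5 carry with it?

A: Its carbonyl oxygen and its methoxy group: the whole ester group stays intact. The methyl group stays on C7, and each of C1, C2 and C3 has one hydrogen on both sides of the arrow.

B: C7 has two ring neighbours. Is C2 the one carbon open to C5?

A: C1 is the other one, and the second arrow takes it: `COC(=O)O[C:4]1=[CH:1][C@:7](C)([C:5](=O)OC)[CH:2]=[CH:3]1>>COC(=O)O[C:4]1=[CH:3][CH:2]=[C:7](C)[C@H:1]1[C:5](=O)OC`. Here C5-C7 breaks as well, and C5-C1 forms. This one is the shift towards the group. C4 carries the carbonate group. C1 is bonded directly to C4, and C2 reaches C4 through C3. The reactants drawn for the two arrows are mirror images, and either enantiomer can take either path.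

B: What happens inside the ring? It is five-membered on both sides of each arrow.

A: On the shift to the remote carbon, C7-C1 rises to a double bond and C3-C4 rises to a double bond, whereas C2-C3 drops to a single bond and C4-C1 drops to a single bond. On the shift towards the group, C7-C2 rises to a double bond and C4-C3 rises to a double bond, whereas C3-C2 drops to a single bond and C1-C4 drops to a single bond.

B: Then the two products carry the ester group and its new hydrogen neighbour on different ring carbons: C2 in one, C1 in the other. Here is what stays open. How long are the two changing bonds at each saddle point? How far have they come? What barrier does each path have, and can the two barriers be told apart?

A: Start with the shift to the remote carbon. Its optimised structure has C5-C2 at 1.90 Å and C5-C7 at 1.91 Å at the transition state of the shift to the remote carbon path.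

B: How far have those bonds changed there?

A: A word on the measure comes with that answer: bond orders are Wiberg bond orders in the IAO basis, at B3LYP-D3(BJ)/def2-SVP. On this measure, the two forming and breaking bonds have made 50% of their change in bond order on average at the transition state of the shift to the remote carbon path. The calculation adds a synchronicity of 0.89 at the transition state of the shift to the remote carbon path.

B: Now the rival path, with C1 as the receiving carbon.

A: Its optimised structure has C5-C1 at 1.85 Å and C5-C7 at 1.87 Å at the transition state of the shift towards the group path. For the bond orders, the two forming and breaking bonds have made 50% of their change in bond order on average.

B: How high is each barrier?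

A: The convention comes here: the level is ωB97M-V/def2-TZVP//B3LYP-D3(BJ)/def2-SVP in the gas phase and the energies are given in electronic energy, unless something else is named; a barrier is counted from the reactant at its lowest located minimum. Both paths can now be set side by side: the barrier in electronic energy above the reactant at its lowest located minimum at ωB97M-V/def2-TZVP//B3LYP-D3(BJ)/def2-SVP in the gas phase on the shift to the remote carbon path, 31.2 kcal/mol, and that on the shift towards the group path, 31.8 kcal/mol, are about the same.

B: Can the gap between them single out one path?

A: In numbers, the barrier in electronic energy above the reactant at its lowest located minimum at ωB97M-V/def2-TZVP//B3LYP-D3(BJ)/def2-SVP in the gas phase of the shift towards the group path and that of the shift to the remote carbon path lie 0.6 kcal/mol apart, which counts as about the same. As for a verdict, the shift to the remote carbon path and the shift towards the group path lie too close to name a winner.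

B: What about the two products, each measured against its reactant?

A: Here the reaction energy in electronic energy between the separate, relaxed molecules of the two sides at ωB97M-V/def2-TZVP//B3LYP-D3(BJ)/def2-SVP in the gas phase on the shift to the remote carbon path, -3.5 kcal/mol, and that on the shift towards the group path, -2.9 kcal/mol, are about the same.

B: Then to the saddle points, one question at a time. Where does the breaking bond stand on each path?

A: In the computed structures, C5-C7 at the transition state of the shift towards the group path, 1.87 Å, is shorter than that bond at the transition state of the shift to the remote carbon path, 1.91 Å.

B: How evenly do the breaking and forming bonds share the change?

A: Set side by side, the synchronicity at the transition state of the shift towards the group path, 0.96, is larger than that at the transition state of the shift to the remote carbon path, 0.89. Within the rival path itself, at the transition state of the shift towards the group path, C5-C7 and C5-C1 are about equally far along.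

B: And the overall progress of the two changing bonds?

A: On that question, the mean share of their change in bond order that the two forming and breaking bonds have made at the transition state of the shift to the remote carbon path, 50%, and that at the transition state of the shift towards the group path, 50%, are about the same. Along the reaction coordinate, the transition state is central in both paths.

B: Is there a second pair of barriers to set beside the first?

A: Yes: the barrier in electronic energy above the reactant at its lowest located minimum at B3LYP-D3(BJ)/def2-SVP in the gas phase on the shift to the remote carbon path, 28.3 kcal/mol, and that on the shift towards the group path, 28.7 kcal/mol, are about the same.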